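Given only the drawing `Fc1cccc([N:6]=[N+:3]=[N-:1])c1.c1cc([C:4]#[CH:2])co1>>Fc1cccc(-[n:6]2[n:3][n:1][cH:2][c:4]2-c2ccoc2)c1`, one would expect the azide and the alkyne to have to bend out of their linear shapes before any ring can close. As drawn, from left to right, this step is a 1,3-dipolar cycloaddition of an azide to an alkyne. Partner A is `[N-:1]=[N+:3]=[N:6]c1cccc(F)c1`, which bears N1, N3 and N6, and partner B is `[CH:2]#[C:4]c1ccoc1`, which bears C2 and C4. In partner A the chain of three nitrogens runs from N6, which carries the aryl ring, through N3, with its formal positive charge, to N1, with its formal negative charge. The aryl ring holds a fluorine meta to N6. In partner B the triple bond joins C2, which bears the hydrogen, to C4, which bears the furan ring. Two bonds form, N6-C4 and N1-C2, and a five-membered ring results that holds N6, N3, N1, C2 and C4. In the product the aryl ring and the furan ring stand on neighbouring ring atoms.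

The forecaster reasoned that the fluorine would pull electron density inductively and push the barrier up marginally. The furan ring should help modestly through its conjugation with the alkyne. The forecaster judged that neither effect would decide the matter. The intrinsic cost should dominate: distortion of both linear molecules into the bent geometry of the ring, plus the entropic penalty of bringing two molecules together. The forecaster concluded that these two costs would set the free-energy barrier. For the geometry, the forecaster mistook N1 for the more nucleophilic end, which in an azide is the substituted nitrogen, here N6, and reasoned that N1 would bond to the terminal carbon C2. N1-C2 should therefore be the shorter forming bond, and N6-C4 should stretch further between the two substituted centres. Both bonds should stay distant from their final lengths, and the forecaster concluded that the transition state would be central.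

Now the energy of the climb. Here the level is M06-2X/def2-TZVP//B3LYP-D3(BJ)/def2-SVP in the gas phase, energies are told in free energy (harmonic, 1 atm) and a barrier is measured from the separated molecules, save where something else is named. Level after level on the same structures (the saddle point and the minima on both sides, from B3LYP-D3(BJ)/def2-SVP), the barrier in free energy (harmonic, 1 atm) above the separated molecules in the gas phase reads 25.6 kcal/mol at B3LYP-D3(BJ)/def2-SVP, 31.9 kcal/mol at B3LYP/6-31G(d), 28.5 kcal/mol at PBE0-D3(BJ)/def2-TZVP, 32.0 kcal/mol at ωB97M-V/def2-TZVP and 34.9 kcal/mol at M06-2X/def2-TZVP. The blind forecast of 33.0 kcal/mol for the barrier in free energy (harmonic, 1 atm) above the separated molecules at M06-2X/def2-TZVP//B3LYP-D3(BJ)/def2-SVP in the gas phase was 1.9 kcal/mol too low, which counts as a hit. Across the whole step the calculation gives a reaction energy of -48.2 kcal/mol at M06-2X/def2-TZVP//B3LYP-D3(BJ)/def2-SVP in the gas phase, in free energy (harmonic, 1 atm), between the separate, relaxed molecules of the two sides. The path has a single stage.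

Attention turns to the saddle point and its two new bonds. The path ends with N6-C4 measuring 1.37 Å at the product end of the path and passes through N6-C4 measuring 2.33 Å at the transition state. The forecast of 2.31 Å for N6-C4 was 0.02 Å too short, which counts as a hit. N1-C2 measuring 1.36 Å at the product end of the path pairs with N1-C2 measuring 2.06 Å at the transition state. The forecast of 2.18 Å for N1-C2 was 0.12 Å too long, which counts as a hit.

Charges are IAO charges and bond orders are Wiberg bond orders in the IAO basis, at B3LYP-D3(BJ)/def2-SVP. The bond order of N6-C4 at the transition state, 0.21, is smaller than that of N1-C2, 0.37. Among the bonds of the reactants, the saddle point keeps an N6-N3 bond order of 1.41 at the transition state, an N3-N1 bond order of 2.10 and a C4-C2 bond order of 2.47. At the terminal carbon the path opens with C2 with a charge of -0.23 e at the reactant end of the path and reaches C2 with a charge of -0.20 e at the transition state. The carbon bearing the furan ring starts from C4 with a charge of -0.03 e at the reactant end of the path and arrives at C4 with a charge of 0.00 e at the transition state. Between the two molecules, partner B has given up 0.06 e of charge at the transition state, and partner A has taken up 0.06 e of charge at the transition state. For the separated molecules, the gap from the HOMO of partner A to the LUMO of partner B at B3LYP-D3(BJ)/def2-SVP, 6.0 eV, is larger than the gap from the HOMO of partner B to the LUMO of partner A at B3LYP-D3(BJ)/def2-SVP, 5.0 eV.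

The remaining question is how far the reaction has come at the saddle point. N6-C4 has made 17% of its change in bond order at the transition state, and N1-C2 has made 27% of its change in bond order. The two forming bonds have made 22% of their change in bond order on average. The blind forecast that the transition state would be central does not hold: the transition state is early.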